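In `CC(=O)[C@H:2]1[CH:9]=[N:4][CH2:5]1>>CC(=O)/[CH:2]=[CH:9]\[N:4]=[CH2:5]` one bond has to be broken, C2-C5, and no new single bond between separate atoms has to be made. Every other change is a change of order along the atoms that stay connected: C2-C9 rises to a double bond, N4-C5 rises to a double bond, and C9-N4 drops to a single bond. The reactant `CC(=O)[C@H:2]1[CH:9]=[N:4][CH2:5]1` is drawn as a four-membered ring of three carbons and one nitrogen. C2 is the ring's stereocentre and carries the acetyl group and one hydrogen; its ring neighbours are C9 and C5. C9 is joined to N4 by the only double bond in the ring, and C5 is a methylene carbon between N4 and C2. The product `[CH2:5]=[N:4]/[CH:9]=[CH:2]\C(C)=O` is an open chain with the same atoms: the acetyl group on C2, a double bond from C2 to C9, a single bond from C9 to N4, and a double bond from N4 to a methylene end, C5. As drawn, the acetyl group and N4 stand cis across the double bond between C2 and C9. The stereocentre at C2 is gone in the chain. Written with curved arrows, the two electrons of C2-C5 pass into the bond between C2 and C9, and two electrons from the bond between C9 and N4 pass into the bond between N4 and C5. The carbonyl group of the acetyl substituent is drawn alike on both sides, and neither structure bears a formal charge. The step is a ring opening of one molecule, and the calculation finds one saddle point between the two ends, with the acetyl carbonyl group s-trans to the forming C2-C9 double bond.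

Energies are electronic, at B3LYP-D3(BJ)/def2-SVP; the barrier is counted from the minimum at the reactant end of the path; each number in a solvent rests on single points at the gas-phase geometries and is set against the gas phase; 0.5 kcal/mol or less counts as about the same. The calculation gives the ring opening a barrier of 28.3 kcal/mol in the gas phase. The acetyl group stays on C2 on both sides of the arrow. In the conductor-like model acetonitrile raises the barrier by 0.1 kcal/mol and toluene raises it by 0.1 kcal/mol: both count as about the same as in the gas phase. In SMD acetonitrile raises the barrier by 1.2 kcal/mol and toluene raises it by 0.7 kcal/mol. For acetonitrile SMD leaves the barrier 1.1 kcal/mol above the conductor-like model's, the larger of the two gaps between the models. The charges are IAO charges. The labelled atoms are, as drawn, the ring atoms C2, C9, N4 and C5, at which C2-C5 breaks, C2-C9 and N4-C5 rise to double bonds, and C9-N4 drops to a single bond. The labelled atoms bear about as much charge, whatever its sign, at the transition state as at the reactant end of the path. In every 100 steps computed alike whose labelled atoms bear about as much charge, signs aside, at the transition state, acetonitrile in the conductor-like model lowers the barrier in 51, raises it in 16 and leaves it about the same in 33: this step belongs to the 33 with about the same barrier; in SMD acetonitrile raises this step's barrier.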